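The question: which bonds change in `C[CH2:1]C.[H]/[N:7]=[CH:2]/[CH:5]=[C:6]=[NH:9]>>[H]/[N:9]=[C:6](/[CH:5]=[CH:2]\[NH2:7])[CH:1](C)C`, how high is the barrier, and where does the transition state lie?

C1 is the central carbon of propane: it carries two methyl groups and, among its hydrogens, H1. The other partner is an open chain of five heavy atoms. N7 carries a hydrogen and is double-bonded to C2; C2 is joined to C5, C5 is double-bonded to C6, and C6 is double-bonded to N9, which also carries a hydrogen. C6 is thus a cumulene centre with no hydrogen on it. Comparing the two sides of the drawing, C1-C6 forms, N7-H1 forms and C1-H1 breaks. N7-C2 drops to a single bond, C5-C2 rises to a double bond and C6-C5 drops to a single bond. The atoms C1, H1, N7, C2, C5 and C6 make up a ring of six at the transition state, and C6-N9 lies outside it.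

From the structures one would expect a group transfer with the alkane as hydrogen donor. The forecaster reasoned that the strong, unpolarised C1-H1 bond would be the costly part of the step, and it expected a barrier typical of breaking an unactivated alkane bond. The electrophilic C6 should draw C1 in, so that C1-C6 would change before C1-H1. The transition state was expected near the middle of the path. The forecaster concluded that the path would run as one continuous stage.

For what follows, unless something else is named, an energy here is an electronic energy at B3LYP-D3(BJ)/def2-SVP in the gas phase, and a barrier is counted from the complex of the two partners. Here by bond order is meant the Wiberg bond order in the IAO basis.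

The atoms to look at are C1, H1 and N7. 4% into the stretch of the path in which the bonds change, the electronic energy at B3LYP-D3(BJ)/def2-SVP in the gas phase stands at 19.8 kcal/mol above the complex of the two partners; C1-C6 is 2.66 Å long (bond order 0.03), N7-H1 is 1.76 Å long (0.07), C1-H1 is 1.09 Å long (0.84).

Where does the transition state lie? The transition state comes at 27% of the stretch of the path in which the bonds change. The calculation gives a barrier in electronic energy above the complex of the two partners at B3LYP-D3(BJ)/def2-SVP in the gas phase that comes to 43.4 kcal/mol. Beside it stands a barrier in electronic energy above the complex of the two partners at ωB97M-V/def2-TZVP//B3LYP-D3(BJ)/def2-SVP in the gas phase that comes to 50.9 kcal/mol. On the height, the blind forecast of 40.0 kcal/mol for the barrier in electronic energy above the complex of the two partners at B3LYP-D3(BJ)/def2-SVP in the gas phase lies 3.4 kcal/mol under the calculated value. The blind forecast that the transition state would be central holds: judged by how far the bond changes have come, the transition state is central.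

Do the bonds change together or one after the other? Along the path C1-H1 and N7-H1 change together. For the two bonds at C1, C1-C6 reaches half of its change at 43% of the stretch of the path in which the bonds change, and C1-H1 reaches half of its change at 24% of that stretch. At the saddle point itself, at the transition state, C1-H1 is further along than C1-C6. As to the sequence, the blind forecast that C1-C6 would change before C1-H1 along the path has the numbers leaning against it: they put C1-H1 ahead, though not by enough on every measure for a firm call. The forecast that the path would run in one stage holds: the path has a single stage.

Turn again to C1-C6, N7-H1 and C1-H1. 98% into the stretch of the path in which the bonds change, the electronic energy at B3LYP-D3(BJ)/def2-SVP in the gas phase stands at 1.8 kcal/mol above the complex of the two partners; C1-C6 is 1.88 Å long (bond order 0.83), N7-H1 is 1.00 Å long (0.89), C1-H1 is 2.17 Å long (0.01). At 98% of that stretch the path is not yet at its end: the energy there lies 27.6 kcal/mol above the minimum at the product end of the path. The path has a reaction energy of -25.8 kcal/mol in electronic energy between the minima at the two ends of the path at B3LYP-D3(BJ)/def2-SVP in the gas phase.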